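Take the reactant end of the path and read only what is drawn: `FC(F)(F)[C:5]#[N+:3][N-:7]c1ccccc1.[CH2:4]=[O:2]>>FC(F)(F)[C:5]1=[N:3][N:7](c2ccccc2)[CH2:4][O:2]1`. The step drawn here, read from left to right, is a 1,3-dipolar cycloaddition of a nitrile imine to a carbonyl group.

Trust the drawing for connectivity alone, and check that first. On the left stand two separate molecules. In the first, C5 carries the trifluoromethyl group and is triple-bonded to N3, which bears a formal positive charge; N3 is joined to N7, which bears a formal negative charge and the phenyl ring. In the second, C4 is a methylene carbon double-bonded to O2. On the right, these five atoms make up one ring, in the sequence C5, N3, N7, C4, O2. Check the balance of atoms: every atom on the left reappears on the right, and nothing leaves. The trifluoromethyl group stays on C5, and the phenyl ring stays on N7. The right side shows no formal charge at all, on N3 or on N7.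

Two bonds form, C5-O2 and N7-C4. C5-N3 is drawn triple on the left and double on the right. O2-C4 drops to a single bond. The height of the barrier and the place of the transition state on the path stay open in a drawing; for those the calculation has to speak.

What follows is electronic energy at B3LYP-D3(BJ)/def2-SVP in the gas phase wherever nothing else is named, with each barrier counted from the complex of the two partners. The bond orders are of Wiberg's kind, in the IAO basis.

What distances does the calculation give for C5-O2 and N7-C4 on the way up? 24% into the stretch of the path in which the bonds change, the electronic energy at B3LYP-D3(BJ)/def2-SVP in the gas phase stands at 6.2 kcal/mol above the complex of the two partners; C5-O2 is 2.35 Å long (bond order 0.09), N7-C4 is 2.39 Å long (0.15).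

Where does the transition state lie? The transition state lies at 45% of the stretch of the path in which the bonds change.

How high does it stand? The climb comes out as a barrier of 8.2 kcal/mol in electronic energy above the complex of the two partners at B3LYP-D3(BJ)/def2-SVP in the gas phase. Beside it stands a barrier of 9.6 kcal/mol in electronic energy above the complex of the two partners at ωB97M-V/def2-TZVP//B3LYP-D3(BJ)/def2-SVP in the gas phase.

How much of their change in bond order do C5-O2 and N7-C4 show there, on average? The two forming bonds have made 26% of their change in bond order at the transition state, on average: by that measure (under 40% early, over 60% late) it is early; where it lies on the way, in per cent of the stretch, is another measure. The path runs in one stage.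

Beyond the barrier, what lengths does the calculation give for C5-O2 and N7-C4? 99% into the stretch of the path in which the bonds change, the electronic energy at B3LYP-D3(BJ)/def2-SVP in the gas phase stands at 35.6 kcal/mol below the complex of the two partners; C5-O2 is 1.40 Å long (bond order 0.99), N7-C4 is 1.58 Å long (0.91). The point at 99% of that stretch is not the path's end: its energy stands 14.6 kcal/mol above the minimum at the product end of the path. The calculation finds a reaction energy in electronic energy between the minima at the two ends of the path at B3LYP-D3(BJ)/def2-SVP in the gas phase that comes to -50.2 kcal/mol.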